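`C[Si:1](C)(C)[N:5]1CC[C:9]1=[O:7]>>C[Si:1](C)(C)[O:7][C:9]1=[N:5]CC1`

`C[Si:1](C)(C)[N:5]1C[C@H](C=O)[C:9]1=[O:7]>>C[Si:1](C)(C)[O:7][C:9]1=[N:5]C[C@@H]1C=O`

Read from left to right, both reactions drawn here are of one class: each is a 1,3-shift of a silyl group from nitrogen to oxygen.

One swap separates the two: on the ring carbon bonded to C9, the hydrogen member has a hydrogen where the formyl member has a formyl group. Each reactant is a four-membered lactam. The ring holds N5, C9 and two further carbons, N5 carries a trimethylsilyl group through Si1, and C9 carries the carbonyl oxygen O7. In the hydrogen member both of those further ring carbons are methylene groups. In the formyl member the one bonded to N5 is a methylene group, and the one bonded to C9 bears the formyl group and one hydrogen.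

Reacting atoms, the same in both: Si1-N5 breaks and Si1-O7 forms. In the same step N5-C9 rises to a double bond and C9-O7 drops to a single bond. The formyl group sits on none of these atoms: its ring carbon is next to C9, with one more ring carbon between it and N5. Each product keeps the four-membered ring and has a trimethylsilyloxy group on C9, and the formyl member's product keeps its formyl group in place.

No lower barrier is named where the two lie within 1.0 kcal/mol; the kind of energy and the level stay the same throughout: electronic energy, at B3LYP-D3(BJ)/def2-SVP; the energies in both media rest on the geometries optimised in the gas phase; either member's barrier starts from the reactant at its lowest located minimum.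

The hydrogen member comes to a barrier of 38.8 kcal/mol in the gas phase, the formyl member to one of 40.8 kcal/mol, a gap of 2.0 kcal/mol with the hydrogen member as the lower.

In a conductor-like polarizable continuum model of acetonitrile the barrier is 40.8 kcal/mol for the hydrogen member and 42.4 kcal/mol for the formyl member, a gap of 1.6 kcal/mol with the hydrogen member as the lower.

The change from the gas phase to the conductor-like model of acetonitrile moves the hydrogen member's barrier by +2.0 kcal/mol and the formyl member's by +1.6 kcal/mol; taken as the formyl member's barrier less the hydrogen member's, the gap is +2.0 kcal/mol in the gas phase and +1.6 kcal/mol in the conductor-like model of acetonitrile, a move of 0.4 kcal/mol.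

Taking the counted pairs of the class together, 244 pairs of 171 reactions, 0.8 kcal/mol is the median size of a barrier's move and 0.2 kcal/mol that of a gap's; eight of ten gaps move by 0.5 kcal/mol or less; of the 162 pairs whose gap is called in the gas phase, the order in the conductor-like model of acetonitrile is the same in 152, the reverse in none and too close to call in 10; this pair is one of those counted.

With a further pair of the class in view, what the gap is in the gas phase serves as the estimate in the conductor-like model of acetonitrile, and eight of ten stay within 0.5 kcal/mol of that; the barriers themselves move at least twice as far: 0.8 kcal/mol in the median against 0.2 kcal/mol; the 0.5 kcal/mol comes from the spread of the gaps' moves and says nothing of the error of the continuum model.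

This pair's gap moves by 0.4 kcal/mol, within the allowance of 0.5 kcal/mol; the order of the two holds, with the hydrogen member the lower in the gas phase as in the conductor-like model of acetonitrile.

How often such an estimate holds was counted on some computed cases of the class; for further cases it may hold less often.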